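`C/[CH:3]=[N+:6](\[C:1]#N)[NH-:7]`

A cyano group sits on the positively charged nitrogen N6 in this step: `C/[CH:3]=[N+:6](\[C:1]#N)[NH-:7]>>C/[CH:3]=[N:6]/[NH:7][C:1]#N`. Beside N6 stand C3, which carries a methyl group and one hydrogen, and N7, which carries one hydrogen and the negative formal charge. C1 is the carbon of the cyano group. What is called its class here: steps of two public data sets, computed anew, whose bonds form, break and change in order between the same elements and in the same pattern as this one's.

What kind of molecule is the reactant? `C/[CH:3]=[N+:6](/[NH-:7])[C:1]#N` is an open chain of C3, N6 and N7, with the methyl group at one end and the cyano group as a branch at the central nitrogen. N6 is bonded to three neighbours: C3 by a double bond, C1 and N7 by single bonds. The positive charge on N6 and the negative charge on N7 stand on adjacent atoms, and the molecule as drawn is neutral overall. It holds no ring.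

Which bonds change? Two bonds are concerned. N6-C1 breaks, and N7-C1 forms as a new bond. The cyano group therefore passes from one nitrogen to its neighbour in a single step, and C1 stays joined to its own terminal nitrogen by the triple bond.

What is new in the product? `C/[CH:3]=[N:6]/[NH:7][C:1]#N` is a hydrazone, and its new feature is the N7-C1 bond: N7 now bears the cyano group beside its hydrogen, and N6 bears no substituent beyond C3 and N7. Neither nitrogen carries a formal charge any more.

What stays as drawn? C3-N6 is drawn as a double bond on both sides, and C3 keeps its methyl group and its hydrogen.

Geometries from B3LYP-D3(BJ)/def2-SVP; on them electronic energies in the gas phase, barriers from the minimum at the reactant end of the path. +0.6 kcal/mol: by so much this step's barrier moves from M06-2X/def2-TZVP, 31.6 kcal/mol, to ωB97M-V/def2-TZVP, 32.2 kcal/mol. The class's own record, 59 steps computed alike: a median move of -0.1 kcal/mol, eight of ten from -1.8 kcal/mol to +0.6 kcal/mol: this step lies at the upper edge of that span. The class's median move, -0.1 kcal/mol, is small: what counts on a next step of this class computed alike is the allowance: the barrier at M06-2X/def2-TZVP with the median added came within 1.7 kcal/mol of the barrier at ωB97M-V/def2-TZVP in eight of ten or more of these steps. For this step too the sum came within the allowance: 31.5 kcal/mol, 0.7 kcal/mol from its barrier at ωB97M-V/def2-TZVP; without the median added the miss is 0.6 kcal/mol; this step is one of the 59 steps counted.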